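Take `C/[C:8]([N:1]=[C:4]=N)=[C:6](/C)O>>[H]/N=[C:4]1/[N:1]=[C:8](C)[C:6]1(C)O` and ask which bonds among C6, C4, C8 and N1 have to be made and broken. Sorted by what happens to the bonds, this step stands with steps that start from one molecule, from a public data set, recomputed alike, in which likewise a carbon-carbon bond forms, a carbon-nitrogen single bond becomes a double bond, a carbon-carbon double bond becomes a single bond and a carbon-nitrogen double bond becomes a single bond. Of a structure only the changing bonds, and which of them have an atom in common, decide on membership; 10 non-hydrogen atoms is the largest member's size. C6-C4 forms as the one new bond. C6-C8 drops to a single bond, C8-N1 rises to a double bond, and N1-C4 drops to a single bond. No bond breaks outright. The starting molecule is an open chain, an enol whose carbon-carbon double bond joins C6 and C8. C6 carries a methyl group and the hydroxyl group. C8 carries a methyl group and N1, and N1 is one nitrogen of a carbodiimide, with C4 as its central carbon and, at the far end, a terminal nitrogen bearing one hydrogen. At the saddle point C6, C4, N1 and C8 form a ring of four atoms. The product is a four-membered ring of C6, C4, N1 and C8, in which C6 is a saturated carbon bearing the methyl and hydroxyl groups, C8 bears its methyl group beside the ring double bond to N1, and C4 has an exocyclic double bond to the nitrogen with its hydrogen. Geometries from B3LYP-D3(BJ)/def2-SVP; on them electronic energies in the gas phase, barriers from the minimum at the reactant end of the path. This step's barrier reads 39.5 kcal/mol at B3LYP-D3(BJ)/def2-SVP and 35.4 kcal/mol at ωB97M-V/def2-TZVP, a move by -4.1 kcal/mol. The class's own record, 289 steps computed alike: a median move of -0.8 kcal/mol, eight of ten from -3.4 kcal/mol to +0.7 kcal/mol: this step lies under the lower end of that span. A median move of -0.8 kcal/mol against an allowance of 2.6 kcal/mol: on a next step of this class computed alike the median settles little; the barrier at B3LYP-D3(BJ)/def2-SVP with the median added came within that allowance of the barrier at ωB97M-V/def2-TZVP in eight of ten or more of these steps. This step's own two misses: 4.1 kcal/mol with nothing added, 3.3 kcal/mol with the median added (38.7 kcal/mol against 35.4 kcal/mol); the second is outside the allowance. This step is one of the 289 steps counted.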